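The step is drawn as `CCC[C:5]1=[CH:2][CH2:8][S:10](=O)(=O)[CH2:1][CH:3]=[CH:4]1>>CCC/[C:5]([CH:2]=[CH2:8])=[CH:4]/[CH:3]=[CH2:1].O=[S:10]=O`. Read as drawn, the reactant `CCC[C:5]1=[CH:2][CH2:8][S:10](=O)(=O)[CH2:1][CH:3]=[CH:4]1` carries one carbon substituent on its ring, a straight propyl group, and that group stands on C5. C5 bears no hydrogen. Its ring neighbours C2 and C4 each bear one hydrogen, and so does C3. C8 and C1 are methylene carbons, each with two hydrogens, and both are bonded to S10. S10 bears two oxygens, each drawn with a double bond, and its only other neighbours are C8 and C1. Along the ring, C5 stands two bonds from C8 and three bonds from C1, so the two methylene carbons on S10 are different as drawn.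

The step drawn here, read from left to right, is a cheletropic loss of sulfur dioxide from a 2,7-dihydrothiepine 1,1-dioxide to a hexa-1,3,5-triene whose middle double bond is cis along the chain.

The ring of the reactant has seven members, six carbons and one sulfur. It holds two carbon-carbon double bonds as drawn, one between C2 and C5 and one between C3 and C4, and C4 is joined to C5 by a single bond. Two bonds break in this step, C8-S10 and C1-S10, and those are the two bonds that S10 has to carbon. S10 leaves with both of its oxygens as sulfur dioxide, `O=S=O`. No bond forms between atoms that were apart in the reactant: C8 and C1 stay unjoined, and the ring opens to the chain `[CH2:1]=[CH:3]/[CH:4]=[C:5](\[CH:2]=[CH2:8])CCC`. The carbons of that chain run C8, C2, C5, C4, C3, C1, with the propyl group still on C5. Along it the double bonds are redrawn. C8-C2 rises to a double bond, C5-C4 rises to a double bond, and C3-C1 rises to a double bond. C2-C5 drops to a single bond, and C4-C3 drops to a single bond. C8 and C1 become the methylene ends of the triene, each still with its two hydrogens. The hydrogens on C2, C3 and C4 stay where they are drawn, and the propyl group takes part in no bond change as drawn.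

A bond's progress is the share made of its change in Wiberg bond order from end to end of the path; the energies, electronic, in the gas phase, at B3LYP-D3(BJ)/def2-SVP, count from the minimum at the reactant end of the path. 20.8 kcal/mol is the barrier, +7.3 kcal/mol the reaction energy. The saddle point in numbers: C8-S10 2.51 Å (bond order 0.20) and C1-S10 2.26 Å (bond order 0.33). 65%: so far, on the mean, the two breaking bonds have come at the saddle point; over 106 steps of the class, computed alike, the median is 64%, and the middle eight tenths run from 59% to 67%: this step lies inside that span. Halved at the median of their reaction energies, +12.3 kcal/mol, these steps show a median of 63% at the saddle points of the less uphill half and of 65% in the other half: 2 points apart, the less uphill half the less far along, but step by step the tie is weak (a correlation of +0.47 between reaction energy and progress; under +0.50): in this class the two halves do not part clearly; this step is of the less uphill half. Three classes computed alike, in the order of their median reaction energies, each with that median and with the median of how far the bonds have come at its saddle points: 789 steps of the kind a 1,3-dipolar cycloaddition of a nitrile sulfide to an alkene: -35.1 kcal/mol, 27%; 176 steps of the kind a 6 pi electrocyclic ring closure: -22.7 kcal/mol, 40%; this step's own class, 106 steps: +12.3 kcal/mol, 64%. Eight of ten or more of the steps of this step's class keep within 5 points of its median; allow for as much on a next step of the class. On the same geometries the more reliable ωB97M-V/def2-TZVP gives this step a barrier of 37.5 kcal/mol and a reaction energy of +18.2 kcal/mol. At ωB97M-V/def2-TZVP the median reaction energy for this step's class would be about +22 kcal/mol in place of +12.3 kcal/mol. At ωB97M-V/def2-TZVP the median reaction energy for the 1,3-dipolar cycloaddition of a nitrile sulfide to an alkene would be about -45 kcal/mol in place of -35.1 kcal/mol.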